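One bond has to break in `C[C:7]1(C)[CH:8]=[CH:6][CH:3]=[C:2](c2cc(F)cc(F)c2)[S:4]1>>C[C:7](C)=[CH:8]/[CH:6]=[CH:3]\[C:2](c1cc(F)cc(F)c1)=[S:4]`, S4-C7, and none has to form. One molecule goes in and one comes out, with the same atoms. The starting material is a six-membered ring of one sulfur atom and five carbon atoms, and the sulfur S4 has C2 and C7 as its two neighbours in the ring. C7 is the saturated ring carbon and carries two methyl groups. C2 is joined to C3 by a double bond and carries a phenyl ring with a fluorine on each of its two meta positions. The other ring double bond lies between C8 and C6, with C8 next to C7. The three ring carbons C8, C6 and C3 each carry one hydrogen. With the link between sulfur and the methyl-bearing carbon gone, the six ring atoms make an open chain that ends in S4. C8-C6 drops to a single bond, and C3-C2 drops to a single bond. S4-C2 rises to a double bond, and C2 is now the carbon of a thiocarbonyl group. C7-C8 rises to a double bond at the other end of the chain. C6-C3 rises to a double bond in the middle of the chain, drawn cis.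

For this reaction's class there is a card (the numbers of one class's reactions, counted together), made from 37 reactions that we computed ourselves; as drawn, each is a six-electron ring opening of a 2H-thiopyran, in which the bond from sulfur to the saturated ring carbon breaks, to an open-chain thiocarbonyl compound with a cis middle double bond; without exception they start from 2,2-dimethyl-2H-thiopyran, a 2,2-dimethyl-2H-thiopyran with one further group at position 3, 4, 5 or 6, or a 2H-thiopyran whose only group stands at position 6. A barrier counts from the minimum at the reactant end of the path; all energies are electronic, at ωB97M-V/def2-TZVP//B3LYP-D3(BJ)/def2-SVP in the gas phase. On the card the middle eight tenths of the barriers run from 30.2 kcal/mol to 32.4 kcal/mol, around a median of 31.6 kcal/mol. The card's test on itself: each member is left out in turn and given the median of the others; the mean absolute error is 1.2 kcal/mol, and 89% of the estimates lie within two kcal/mol. Left out in its turn, this reaction is given 31.6 kcal/mol. Computed for this reaction itself, the barrier is 31.5 kcal/mol. The range of eight in ten of the card's barriers has this one inside it. At 0.1 kcal/mol too high, the estimate's miss is smaller than the card's mean error of 1.2 kcal/mol. At the saddle point, the card has S4-C7 between 2.61 Å and 2.70 Å in eight of ten reactions and estimates 2.65 Å; calculated: 2.64 Å.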